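`O=[S:5]1CCC1.C1CC1[C:1](=[O:8])[O:9][OH:3]`

Look at the two molecules as drawn, and start with the sulfur. S5 stands in a four-membered ring made of itself and three carbons; two methylene groups of that ring are its neighbours, and it carries one oxygen. Now turn to the partner. C1 holds a cyclopropane ring and a carbonyl oxygen, O8, and it is also joined to O9. O9 is joined to O3, and O3 carries H3. Which of these atoms have to change partners? Written out, the step runs `O=[S:5]1CCC1.C1CC1[C:1](=[O:8])[O:9][OH:3]>>O=[S:5]1(=[O:3])CCC1.C1CC1[C:1]([OH:8])=[O:9]`

The step drawn here, read from left to right, is an oxidation of a sulfoxide to a sulfone by a peracid. The barrier is computed for the neutral sulfoxide and the neutral peracid in the gas phase, so it gives no rate, and this step alone does not show how a sulfoxide compares with its sulfide.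

Read the two sides against each other and you can name the changes yourself. S5-O3 forms and H3-O8 forms, while O3-O9 breaks and O3-H3 breaks. C1-O8 drops to a single bond, and O9-C1 rises to a double bond. You can see that O3 ends up on the sulfur and H3 ends up on O8.

The saddle point of this step and the minima on both sides were optimised at B3LYP-D3(BJ)/def2-SVP, and every other level you meet here is a single point on those geometries. How high is the barrier, then? How far does that number differ from level to level? And what becomes of the reaction energy? The setting, unless another is named: electronic energy, B3LYP-D3(BJ)/def2-SVP, the gas phase, with a barrier measured from the separated molecules.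

Take the shifts one at a time. What does going to B3LYP/6-31G(d) do? Set against B3LYP-D3(BJ)/def2-SVP, B3LYP/6-31G(d)//B3LYP-D3(BJ)/def2-SVP raises the barrier, counted from the separated molecules, by 4.1 kcal/mol; both barriers are in electronic energy in the gas phase. Stay with that functional and change the basis set: what happens at B3LYP/def2-SVP? Set against B3LYP-D3(BJ)/def2-SVP, B3LYP/def2-SVP//B3LYP-D3(BJ)/def2-SVP raises the barrier, counted from the separated molecules, by 4.7 kcal/mol; both barriers are in electronic energy in the gas phase. Now try another functional on the basis set you began with: what does M06-2X/6-31G(d) do? Set against B3LYP-D3(BJ)/def2-SVP, M06-2X/6-31G(d)//B3LYP-D3(BJ)/def2-SVP raises the barrier, counted from the separated molecules, by 14.7 kcal/mol; both barriers are in electronic energy in the gas phase. Two levels remain, and they share one basis set. What about PBE0-D3(BJ)/def2-TZVP? Set against B3LYP-D3(BJ)/def2-SVP, PBE0-D3(BJ)/def2-TZVP//B3LYP-D3(BJ)/def2-SVP raises the barrier, counted from the separated molecules, by 5.1 kcal/mol; both barriers are in electronic energy in the gas phase. And ωB97M-V/def2-TZVP? Set against B3LYP-D3(BJ)/def2-SVP, ωB97M-V/def2-TZVP//B3LYP-D3(BJ)/def2-SVP raises the barrier, counted from the separated molecules, by 12.7 kcal/mol; both barriers are in electronic energy in the gas phase.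

And the barriers themselves? With the saddle point and the minima on both sides kept as optimised at B3LYP-D3(BJ)/def2-SVP, the barrier in electronic energy above the separated molecules in the gas phase comes to 6.0 kcal/mol at B3LYP-D3(BJ)/def2-SVP, 10.1 kcal/mol at B3LYP/6-31G(d), 10.7 kcal/mol at B3LYP/def2-SVP, 20.7 kcal/mol at M06-2X/6-31G(d), 11.1 kcal/mol at PBE0-D3(BJ)/def2-TZVP and 18.7 kcal/mol at ωB97M-V/def2-TZVP.

Now look at the two ends of the step, the sulfone and the acid on the right against the sulfoxide and the peracid on the left. The calculation starts you off with a -50.6 kcal/mol reaction energy in electronic energy between the separate, relaxed molecules of the two sides at B3LYP-D3(BJ)/def2-SVP in the gas phase. Next in the same order of levels stand a -51.8 kcal/mol reaction energy in electronic energy between the separate, relaxed molecules of the two sides at B3LYP/6-31G(d)//B3LYP-D3(BJ)/def2-SVP in the gas phase and a -49.6 kcal/mol reaction energy in electronic energy between the separate, relaxed molecules of the two sides at B3LYP/def2-SVP//B3LYP-D3(BJ)/def2-SVP in the gas phase. Then you have a -54.4 kcal/mol reaction energy in electronic energy between the separate, relaxed molecules of the two sides at M06-2X/6-31G(d)//B3LYP-D3(BJ)/def2-SVP in the gas phase, along with a -69.6 kcal/mol reaction energy in electronic energy between the separate, relaxed molecules of the two sides at PBE0-D3(BJ)/def2-TZVP//B3LYP-D3(BJ)/def2-SVP in the gas phase. The remaining level gives a -68.9 kcal/mol reaction energy in electronic energy between the separate, relaxed molecules of the two sides at ωB97M-V/def2-TZVP//B3LYP-D3(BJ)/def2-SVP in the gas phase.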